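`CC/[CH:8]=[N+:3](/C)[O-:5].CNC(=O)[CH:4]=[CH2:7]`

At C8 of `CC/[CH:8]=[N+:3](/C)[O-:5]` stand an ethyl group and a hydrogen, and C8 is doubly bonded to N3, which carries a methyl group, a formal positive charge and O5 with its formal negative charge. In `CNC(=O)[CH:4]=[CH2:7]` the methylcarbamoyl group sits on C4, and the neighbouring C7 is a methylene end. The reaction as drawn is `CC/[CH:8]=[N+:3](/C)[O-:5].CNC(=O)[CH:4]=[CH2:7]>>CC[C@@H:8]1[N:3](C)[O:5][CH2:7][C@@H:4]1C(=O)NC`. As drawn, from left to right, this step is a 1,3-dipolar cycloaddition of a nitrone to an alkene.

Two bonds form in this step: C8-C4 closes one side of the new ring and O5-C7 closes the other. C8-N3 drops to a single bond and C4-C7 drops to a single bond. The product `CC[C@H:8]1[C@@H:4](C(=O)NC)[CH2:7][O:5][N:3]1C` holds a ring of five atoms, made up of C8, N3, O5, C7 and C4. The transition state taken up in this discussion is the exo one, with the amide carbonyl group s-trans to the reacting C4-C7 double bond.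

How high does this saddle point stand above the two separated molecules? Is that height one number, or does it depend on the kind of energy quoted? And where does the step end?

Unless the sentence names something else, read every energy as electronic energy at ωB97M-V/def2-TZVP on geometries from B3LYP-D3(BJ)/def2-SVP in the gas phase and every barrier as measured from the separated molecules. The calculation gives the step a 12.1 kcal/mol barrier above the separated molecules, in electronic energy at ωB97M-V/def2-TZVP//B3LYP-D3(BJ)/def2-SVP in the gas phase. Every further barrier below is another reading of this one saddle point, with the structures unchanged.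

First in the sequence comes a 13.6 kcal/mol barrier above the separated molecules, in electronic energy with zero-point energy at ωB97M-V/def2-TZVP//B3LYP-D3(BJ)/def2-SVP in the gas phase. Enthalpy is the next kind to consider. The step then carries a 13.0 kcal/mol barrier above the separated molecules, in enthalpy at ωB97M-V/def2-TZVP//B3LYP-D3(BJ)/def2-SVP in the gas phase. Expressed as a shift, going from electronic energy to enthalpy at B3LYP-D3(BJ)/def2-SVP in the gas phase moves the barrier, counted from the separated molecules, by 0.9 kcal/mol: the two values count as about the same.

Free energy is the next kind along the way. The step now has a 26.8 kcal/mol barrier above the separated molecules, in free energy (harmonic, 1 atm) at ωB97M-V/def2-TZVP//B3LYP-D3(BJ)/def2-SVP in the gas phase. Expressed as a shift, going from electronic energy to free energy (harmonic, 1 atm) at B3LYP-D3(BJ)/def2-SVP in the gas phase raises the barrier, counted from the separated molecules, by 14.7 kcal/mol.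

The treatment of low modes after Grimme gives each vibration an entropy between that of a harmonic oscillator and that of a free rotor, closer to the rotor the softer the vibration, while zero-point energy and enthalpy stay harmonic. The saddle point then shows a 27.4 kcal/mol barrier above the separated molecules, in free energy (low modes after Grimme, 1 atm) at ωB97M-V/def2-TZVP//B3LYP-D3(BJ)/def2-SVP in the gas phase.

The standard state is the remaining choice, and two values belong to it. One is a 24.9 kcal/mol barrier above the separated molecules, in free energy (harmonic, 1 M) at ωB97M-V/def2-TZVP//B3LYP-D3(BJ)/def2-SVP in the gas phase. The other is a 25.6 kcal/mol barrier above the separated molecules, in free energy (low modes after Grimme, 1 M) at ωB97M-V/def2-TZVP//B3LYP-D3(BJ)/def2-SVP in the gas phase.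

Last comes the end of the path, at the product ring. The calculation reaches a reaction energy that comes to -26.6 kcal/mol between the minima at the two ends of the path, in electronic energy at ωB97M-V/def2-TZVP//B3LYP-D3(BJ)/def2-SVP in the gas phase. The same minima give a reaction energy that comes to -22.1 kcal/mol between the minima at the two ends of the path, in electronic energy at B3LYP-D3(BJ)/def2-SVP in the gas phase.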